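`C[C:2](=[O:5])[C@H:6](CC#N)[Si:4](C)(C)C`

In the reactant, the carbonyl carbon C2 carries a methyl group and the oxygen O5, and its neighbour C6 carries one hydrogen, a cyanomethyl group and a trimethylsilyl group, whose silicon is Si4: `C[C:2](=[O:5])[C@H:6](CC#N)[Si:4](C)(C)C>>C/[C:2]([O:5][Si:4](C)(C)C)=[CH:6]\CC#N`. The step drawn here, read from left to right, is a 1,3-shift of a silyl group from carbon to oxygen. The left-hand molecule is a ketone with a silyl group on the carbon next to the carbonyl, and C6 is a stereocentre with four different substituents as drawn. The right-hand molecule is a silyl enol ether, with the trimethylsilyl group on O5. The new bond on the product side is Si4-O5, and the bond that is gone is Si4-C6; Si4 passes from C6 to O5 with its three methyl groups. C6-C2 rises to a double bond, and C2-O5 drops to a single bond. C6 has three neighbours on the right, and its stereocentre is gone. Across the new double bond, the methyl group on C2 and the cyanomethyl group on C6 stand on the same side as drawn, with O5 opposite the cyanomethyl group. Reaction energies are differences between the reactant and the product, each at its lowest located minimum; the comparison is of electronic energies in the gas phase; one set of geometries, optimised at B3LYP-D3(BJ)/def2-SVP, serves both levels. From B3LYP-D3(BJ)/def2-SVP to ωB97M-V/def2-TZVP this step's reaction energy goes from -7.2 kcal/mol to -9.1 kcal/mol; that is a shift of -1.9 kcal/mol. For this class (203 counted steps), the median shift is -1.8 kcal/mol and eight of ten fall between -2.6 kcal/mol and -0.4 kcal/mol; this step, one of those counted, lies inside that span. As to a further step of the class, take 1.8 kcal/mol off the value at B3LYP-D3(BJ)/def2-SVP, and the result estimates its reaction energy at ωB97M-V/def2-TZVP, usually to within 1.4 kcal/mol, as far as that span reaches from the median; that margin is on the change of level alone. For this step the rule yields -7.2 kcal/mol less 1.8 kcal/mol, that is -9.0 kcal/mol, where ωB97M-V/def2-TZVP gives -9.1 kcal/mol; the difference, 0.1 kcal/mol, is inside the margin.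

How often such an estimate holds was counted on some computed cases of the class; for further cases it may hold less often.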